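Which bonds have to be made and broken in `c1ccc([N+:6](=[CH2:3])[O-:4])cc1.COC[C:5]#[N:8]>>COC[C:5]1=[N:8][CH2:3][N:6](c2ccccc2)[O:4]1`?

C3-N8 and O4-C5 are the two new bonds to make. As drawn, from left to right, this step is a 1,3-dipolar cycloaddition of a nitrone to a nitrile.

Let us take the drawing one side at a time. The nitrone on the left is a chain of three atoms: C3 is a methylene end, doubly bonded to N6, and N6 also carries a phenyl ring and O4. The formal plus charge stands on N6 and the formal minus charge on O4. The other molecule on the left is methoxyacetonitrile: C5 and N8 make up its cyano group, and C5 carries a methoxymethyl group.

On the right stands one molecule, a five-membered ring with no formal charges, closed by the two new bonds. Now for what is gone. No atom leaves its partner here; what disappears is multiple bonding. C3-N6 drops to a single bond. N8-C5, a triple bond on the left, is a double bond in the ring. At the reacting atoms, C3 bears only two hydrogens, and N8 bears no substituent at all: its sole neighbours are C3 and C5.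

Each reaction energy is taken between the separate, relaxed molecules of the two sides; both levels are run on one set of geometries, from B3LYP-D3(BJ)/def2-SVP; all energies are electronic energies in the gas phase. For this step the calculation gives a reaction energy of -32.8 kcal/mol at B3LYP-D3(BJ)/def2-SVP and of -24.8 kcal/mol at B3LYP-D3(BJ)/def2-TZVP, a shift of +8.0 kcal/mol. Among the 67 steps counted for this class, the same change of level shifts the reaction energy by +7.3 kcal/mol in the median, by +6.0 kcal/mol to +8.2 kcal/mol in eight of ten; this step, one of those counted, lies inside that span. For a further step of this class, the reaction energy at B3LYP-D3(BJ)/def2-TZVP is estimated as the one at B3LYP-D3(BJ)/def2-SVP plus 7.3 kcal/mol, give or take 1.3 kcal/mol, as far as that span reaches from the median; the margin tells how well the one level can stand in for the other in this class, not how accurate either is. For this step the rule yields -32.8 kcal/mol plus 7.3 kcal/mol, that is -25.5 kcal/mol; the value computed at B3LYP-D3(BJ)/def2-TZVP is -24.8 kcal/mol, a gap of 0.7 kcal/mol, inside the margin.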